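The drawing comes first: `[C@]12(C([C@H](C(C)C)CC2)=CC[C@]2([C@H]1C[C@@H]([C@@]1(C)[C@@H]3O[C@@](C)([C@@H]3[OH:4])CC[C@H]21)O)C)C.c1c[n+:5](cn1C)[C:8](C)=O.O=C(C)[O-:3]>>[C@@H]12[C@@](C)([C@@H]3[C@@](C)([C@@H](O)C2)[C@H]2[C@H]([C@](O2)(CC3)C)[O:4][C:8](=O)C)CC=C2[C@]1(CC[C@H]2C(C)C)C.C(=O)([OH:3])C.n1(C)c[n:5]cc1`. The substrate carries two hydroxyl groups, and one of them sits on a four-membered ring that contains an oxygen. That hydroxyl is the reacting one, with O4 as its oxygen and H4 as its hydrogen. The acetyl methylimidazolium bears its positive charge at N5, the ring nitrogen that holds the acetyl carbon C8. The acetate bears its negative charge on O3. On the right of the arrow, O4 carries the acetyl group, O3 carries the former H4, and the methylimidazole is neutral. O4-C8 forms and H4-O3 forms, while C8-N5 breaks and O4-H4 breaks.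

The step is an acyl transfer from an acyl imidazolium ion to an alcohol, with a carboxylate taking the proton.

The forecaster saw the structures, the bonds that change, the method and what was asked, but no number. The forecaster expected a tight ion pair in the reactants, and it thought that some of that attraction would have to be reorganised. The forecaster reasoned that the acetyl methylimidazolium would be a very strong electrophile with an excellent leaving group, which should keep the barrier down. The quaternary centre beside the hydroxyl carbon should hamper the approach to C8, and the ring oxygen should slightly dull O4 as a nucleophile. The forecaster judged that these two effects would raise the barrier slightly.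

The forecaster reasoned that a plain alcohol would be much less acidic than acetic acid in the gas phase. It reasoned that O4 would become strongly acidified on bonding to the cationic acyl carbon. The proton should then be in flight at the transition state. Since O4-C8 would be partly formed, the proton should lie past the midpoint towards acetate. The forecaster pictured a slightly asymmetric bridge, with H4 closer to O3 than to O4.

Both energies and geometries were obtained with OrbMol v2 (a neural network potential). The potential approximates ωB97M-V with def2-TZVPD. A small network taught on like steps at the potential's target DFT level adjusted the electronic energies and left the geometries unchanged. Barriers count from the path's first minimum, as gas-phase electronic energy; at the reactant end the molecules lie together as one complex.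

The climb for this step comes out as a 9.9 kcal/mol barrier. The blind guess of 12.0 kcal/mol for the barrier was 2.1 kcal/mol too high. For the step as a whole, the computation yields an energy change of -27.3 kcal/mol, between the two end minima, the products staying together as one complex. One arrangement and conformer of the partners was followed, and a lower one is not ruled out.

Now the geometry. Wiberg bond orders were computed with GFN2-xTB. The two bonds that break appear as C8-N5 measuring 1.44 Å at the path's start and O4-H4 measuring 1.00 Å at the path's start. On the other side of the step stand O4-C8 measuring 1.34 Å in the path's last minimum and H4-O3 measuring 1.02 Å at the path's end.

Around the acetyl carbon, the optimised saddle structure has O4-C8 of length 1.83 Å in the transition state and C8-N5 measuring 1.53 Å at the saddle point. The same two contacts carry a bond order of 0.41 for O4-C8 and a bond order of 0.81 for C8-N5. Around the proton, the computed values are a bond order of 0.42 for O4-H4 and a bond order of 0.41 for H4-O3.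

On the alcohol side of H4, the transition state shows an O4-H4 distance of 1.20 Å at the saddle point. The forecast of 1.27 Å for O4-H4 proved 0.07 Å too long. On the acetate side, the same structure shows an H4-O3 distance of 1.23 Å at the saddle point. The guess of 1.15 Å for H4-O3 was 0.08 Å too short. Zero-point energy is left out of the electronic energies, and a hydrogen moves in this step. The drawing leaves out a hydrogen bond from the former H4 to N5, present at the end. A hydrogen bond that is not drawn joins a hydroxyl hydrogen that stays on its atom to O3 at all three points. At the end of this path the imidazole has left the carbon; a shallow tetrahedral adduct on the way is not ruled out at the reference level.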